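The bonds to be made and broken are read off the labelled reaction `O=[C:6]1[O:5][CH:1](O)[C:2]1=O>>O=[C:2]=[CH:1]O.O=[C:6]=[O:5]`. A class here gathers steps in which the same bonds change; in this step a carbon-carbon bond breaks, a carbon-oxygen bond breaks, a carbon-carbon single bond becomes a double bond and a carbon-oxygen single bond becomes a double bond; its fellow members are steps that start from one molecule, from two public data sets, recomputed here. Of a structure only the changing bonds, and which of them have an atom in common, decide on membership; 9 non-hydrogen atoms is the largest member's size. C6-C2 and C1-O5 are the bonds to be broken, and no bond forms between atoms unbonded in the reactant. That reactant is a lactone with a ring of four atoms: O5 links the carbonyl carbon C6 to C1, and C2 links C1 back to C6. C6 bears the lactone's carbonyl oxygen, C2 bears a ketone oxygen, and C1 bears one hydrogen and a hydroxyl group. At the saddle point the reacting atoms C1, C2, C6 and O5 form a ring of four atoms. With both breaks the lactone ring is gone and two molecules stand in its place. C6-O5 rises to a double bond, and C6 now bears two doubly bonded oxygens in carbon dioxide. C1-C2 rises to a double bond, and C2, doubly bonded to C1 and to its oxygen, is the middle carbon of hydroxyketene, whose C1 bears the hydrogen and the hydroxyl group. One level throughout, B3LYP-D3(BJ)/def2-SVP, gas phase, geometries and harmonic frequencies included; in this class one molecule passes through the saddle point; each barrier is taken from the minimum at the reactant end of the path. To the electronic barrier is added the change in zero-point energy, the energy that a molecule's vibrations keep even at absolute zero. With zero-point energy the barrier of this step reads 38.9 kcal/mol, in electronic energy 41.7 kcal/mol: they differ by the correction, -2.8 kcal/mol. 90 of this class's steps give a median correction of -3.1 kcal/mol; their middle four fifths span -4.0 kcal/mol to -2.4 kcal/mol; the step told here lies inside that range. A margin of 0.9 kcal/mol around the electronic barrier less 3.1 kcal/mol took in at least four in five of these steps: keep it for a further step. For this step the median correction gives 38.6 kcal/mol, the computed barrier 38.9 kcal/mol: a gap of 0.3 kcal/mol, inside the margin.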